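The bonds that form and break are your question, and all of them sit in this step: `CCC[C@H]1Cc2nc(Nc3ccc(Cl)cc3)ncc2[C:3](=[O:2])C1.[IrH+:1]<-1<-2<-3<-4<-5([O:4]CC[NH:5]5C)<-[cH]5[cH]4[cH]1[cH]3[cH-]25>>CCC[C@H]1Cc2nc(Nc3ccc(Cl)cc3)ncc2[C@H:3]([OH:2])C1.[Ir+:1]1<-2<-3<-4<-5(<-[cH]6[cH]2[cH]5[cH]4[cH-]63)[N:5](CC[O:4]1)C`. By the drawing, C3-H1 and O2-H5 form while Ir1-H1 and N5-H5 break. What happens here is the reduction of a carbonyl group by an iridium hydride and the amine bound beside it. Start with the organic partner. C3 is the carbonyl carbon, double-bonded to O2, and it belongs to a carbocyclic ring that also carries a propyl group and is fused to a pyrimidine. On one side C3 is bonded directly to that pyrimidine, and on the other to a methylene group. The pyrimidine bears an amino group with a chlorophenyl ring on its nitrogen. Now turn to the metal. At the start Ir1 bears cyclopentadienyl and an amino alkoxide. In that chelate an ethylene bridge joins O4 and N5, N5 also holds a methyl group and H5, and H1 sits on Ir1 itself. In the final drawing C3 holds the former H1 and is a stereocentre with one definite configuration, while Ir1 keeps its ring ligand, O4 and N5. The origin of energies and geometries is a neural network potential, OrbMol v2. The drawing leaves some matters open, and each one makes a good question. Does the whole carry a charge? The whole is neutral, as the charges drawn on the metal and on its ring cancel. Do the partners drift apart at either end? The two drawn molecules make up a single complex at the start and at the end. Which way does the aromatic ring on C3 lie against the metal? The aromatic ring on C3 faces the ring ligand of Ir1, and the opposite arrangement was not computed. Where is the hydride while the proton travels? The hydride still bridges metal and carbon at the saddle point, nearer to carbon, while the proton is on the move. Now follow the atoms through the three points, beginning with H1. Ir1-H1 is 1.59 Å in the reactant form and 1.93 Å at the saddle point. C3-H1 is 1.22 Å at the saddle and 1.10 Å in the product form. H5 comes next. In the reactant form N5-H5 is 1.02 Å, at the saddle point 1.19 Å. O2-H5 is 0.98 Å in the product form. The angle N5-H5-O2 measures 170° at the transition state. No length is given for O2-H5 at the saddle, where the method is less certain. Turn to the carbonyl. O2-C3 stands at 1.33 Å at the transition state, against 1.22 Å in the reactant form and 1.41 Å in the product form. The chelate tells its own part of the story. At the transition state Ir1-N5 comes to 2.08 Å; it is 2.15 Å in the reactant form and 1.95 Å in the product form. In the reactant form Ir1-O4 is 2.05 Å, at the saddle point 1.99 Å, in the product form 1.96 Å. Those are the geometries, and the energies remain. OrbMol v2 imitates ωB97M-V/def2-TZVPD; a small network trained at this level on like steps corrected the electronic energies. Electronic energies include no zero-point energy, and a hydrogen moves in this step. Counting starts at the first minimum, in gas-phase electronic energy. The step climbs over a 26.9 kcal/mol barrier. Only one starting arrangement and conformer of the partners was followed. Counted from the start, the final form is 11.6 kcal/mol higher. From there the product form has a barrier of 15.3 kcal/mol for the way back. The earlier and later steps of the cycle were left out.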